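The ring of atoms in which the bonds change is what to look for in the reaction as drawn: `CS[C:7]([O:9][CH2:1][C:8](c1ccncc1)=[CH2:5])=[S:3]>>CS[C:7](=[O:9])[S:3][CH2:5][C:8](c1ccncc1)=[CH2:1]`. As drawn, from left to right, this step is a concerted [3,3] rearrangement of an O-allylic thiono compound to the S-allylic thiolo compound.

Going round that ring at the saddle point: S3, C7, O9, C1, C8, C5, and back to S3. That is six atoms, and the calculation has them in a boat.

Now the reactant, `[CH2:5]=[C:8]([CH2:1][O:9][C:7](=[S:3])SC)c1ccncc1`, atom by atom. C7 is a thiocarbonyl carbon: double bond to S3, single bond to O9, and a methylthio group as its third substituent. O9 links C7 to C1, a methylene carbon. C1 is joined to C8, and C8 holds a double bond to C5, a terminal methylene. C8 also bears a pyridine ring, attached through the ring carbon para to the ring nitrogen.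

Then the product, `[CH2:1]=[C:8]([CH2:5][S:3][C:7](=[O:9])SC)c1ccncc1`. C7 is now a carbonyl carbon: double bond to O9, single bond to S3, and the same methylthio group. S3 is bonded to C5, and C5 is a methylene carbon joined to C8. C8 now holds its double bond to C1, the new terminal methylene, and it still bears the pyridine ring.

As drawn, one sigma bond forms and one breaks. S3-C5 forms, a new bond between the thiocarbonyl sulfur and the alkene end. O9-C1 breaks, which frees the allyl unit from oxygen. Around C7, the bond C7-O9 rises to a double bond and S3-C7 drops to a single bond. Along the allyl unit, C1-C8 rises to a double bond and C8-C5 drops to a single bond. So oxygen and sulfur swap roles on the central carbon of that fragment, and the alkene shifts by one position.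

What sits at the reacting atoms: C1 and C5 each carry two hydrogens on both sides of the arrow and have no other substituent. The pyridine ring stands on C8, the middle carbon of the allyl unit, directly next to both C1 and C5. The methylthio group stands on C7, directly next to both S3 and O9.

Counted from the minimum at the reactant end of the path, the energies are electronic, at B3LYP-D3(BJ)/def2-SVP in the gas phase; how far a bond has come is measured by the share made of its change in Wiberg bond order from end to end of the path. 24.5 kcal/mol up to the saddle point, -10.7 kcal/mol from end to end of the path. The saddle point has S3-C5 at 2.53 Å (bond order 0.33) and O9-C1 at 1.87 Å (bond order 0.45). On the mean the two forming and breaking bonds have come 42% of their way at the saddle point; the 205 steps of its class computed alike show a median of 42%, eight of ten between 40% and 44%: this step lies inside that span. Of these steps the half with a reaction energy of -11.7 kcal/mol or under has its saddle points at a median of 41%, the other half at 43%: 2 points apart, the more downhill half the less far along, but step by step the tie is weak (a correlation of +0.47 between reaction energy and progress; under +0.50): in this class the two halves do not part clearly; this step is of the less downhill half. Taken class by class, 167 classes computed alike: the classes' saddle points lie at a median of 26% in the third with the most downhill median reaction energies (-107.9 kcal/mol to -35.0 kcal/mol), 39% in the middle third, 51% in the third at the uphill end (-7.8 kcal/mol to +38.4 kcal/mol); this step's class, at -11.7 kcal/mol, belongs to the middle third; for related steps textbooks know this direction, the more downhill the earlier the saddle point, as the Hammond postulate. Over the steps of this step's class the bond in S3-C5's place is the further along at the saddle point in 0 of every 100, the one in O9-C1's place in 77; in 23 the two are level or no call can be made; in this step O9-C1 is the further along. On a next step of this step's class allow for 2 points to either side of the class's median: eight of ten or more of its steps lie within that.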